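`CC(C)(C)O[C:5]1=[CH:1][C@H:8](C)[N:2]=[N:4][CH2:7]1`

Notes to self on this step. C5 carries the tert-butoxy group and is double-bonded to C1, which has one hydrogen. C8, next to C1, carries a methyl group. C7, on the other side of C5, is a methylene. C8 is bonded to N2 and C7 to N4, and N2 and N4 are joined by a double bond. The ring as drawn has six atoms.

The step as drawn: `CC(C)(C)O[C:5]1=[CH:1][C@H:8](C)[N:2]=[N:4][CH2:7]1>>CC(C)(C)O[C:5](/[CH:1]=[CH:8]/C)=[CH2:7].[N:4]#[N:2]`

As drawn, from left to right, this step is a retro-Diels-Alder loss of dinitrogen from a 3,6-dihydropyridazine to a diene.

C8-N2 and C7-N4 break, C1-C5 drops to a single bond, C8-C1 and C5-C7 rise to double bonds, and N4-N2 rises to a triple bond.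

The forecaster expected the energy to fall on the way to the products. The forecaster reasoned that the triple bond of dinitrogen would be far stronger than the azo double bond. It reasoned that the carbon framework would relax into an open conjugated diene. The forecaster argued that the oxygen on C5 and the methyl on C8 would each stabilise the product.

For the climb, the forecaster reasoned that the pull of the reaction would lower the barrier. The forecaster thought that the azo group would weaken the two carbon-nitrogen bonds next to it. It expected the oxygen to help the developing diene too. Stretching two single bonds at once should still cost energy.

For everything below, the level is ωB97M-V/def2-TZVP//B3LYP-D3(BJ)/def2-SVP in the gas phase and the energies are given in electronic energy, unless something else is named; a barrier is counted from the reactant at its lowest located minimum.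

The bare climb comes out as a barrier in electronic energy above the reactant at its lowest located minimum at ωB97M-V/def2-TZVP//B3LYP-D3(BJ)/def2-SVP in the gas phase that comes to 11.8 kcal/mol.

The blind forecast of 27.0 kcal/mol for the barrier in electronic energy above the reactant at its lowest located minimum at ωB97M-V/def2-TZVP//B3LYP-D3(BJ)/def2-SVP in the gas phase lies 15.2 kcal/mol over the calculated value.

Now through the other kinds of energy. Zero-point motion enters with a barrier in electronic energy with zero-point energy above the reactant at its lowest located minimum at ωB97M-V/def2-TZVP//B3LYP-D3(BJ)/def2-SVP in the gas phase that comes to 9.5 kcal/mol. Next comes a barrier in enthalpy above the reactant at its lowest located minimum at ωB97M-V/def2-TZVP//B3LYP-D3(BJ)/def2-SVP in the gas phase that comes to 9.7 kcal/mol. The free-energy entry is a barrier in free energy (harmonic, 1 atm) above the reactant at its lowest located minimum at ωB97M-V/def2-TZVP//B3LYP-D3(BJ)/def2-SVP in the gas phase that comes to 9.3 kcal/mol. Seen as a shift, going from electronic energy to free energy (harmonic, 1 atm) at B3LYP-D3(BJ)/def2-SVP in the gas phase lowers the barrier, counted from the reactant at its lowest located minimum, by 2.6 kcal/mol. Treating the low modes differently leaves a barrier in free energy (low modes after Grimme, 1 atm) above the reactant at its lowest located minimum at ωB97M-V/def2-TZVP//B3LYP-D3(BJ)/def2-SVP in the gas phase that comes to 9.4 kcal/mol.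

A standard state says at which fixed pressure or, for dissolved species, at which fixed concentration a free energy is counted. Switching it brings a barrier in free energy (harmonic, 1 M) above the reactant at its lowest located minimum at ωB97M-V/def2-TZVP//B3LYP-D3(BJ)/def2-SVP in the gas phase that comes to 9.3 kcal/mol and a barrier in free energy (low modes after Grimme, 1 M) above the reactant at its lowest located minimum at ωB97M-V/def2-TZVP//B3LYP-D3(BJ)/def2-SVP in the gas phase that comes to 9.4 kcal/mol.

Where does the count start? The path has its own minimum at the reactant end, and from that zero the calculation has a barrier in electronic energy above the minimum at the reactant end of the path at ωB97M-V/def2-TZVP//B3LYP-D3(BJ)/def2-SVP in the gas phase that comes to 12.0 kcal/mol.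

Now where the step leads. The path ends with a reaction energy of -32.8 kcal/mol in electronic energy between the minima at the two ends of the path at B3LYP-D3(BJ)/def2-SVP in the gas phase. The single-point energies give a reaction energy of -36.8 kcal/mol in electronic energy between the minima at the two ends of the path at ωB97M-V/def2-TZVP//B3LYP-D3(BJ)/def2-SVP in the gas phase. The separated products show a reaction energy of -37.8 kcal/mol in electronic energy between the separate, relaxed molecules of the two sides at ωB97M-V/def2-TZVP//B3LYP-D3(BJ)/def2-SVP in the gas phase.

The blind forecast of -45.0 kcal/mol for the reaction energy in electronic energy between the separate, relaxed molecules of the two sides at ωB97M-V/def2-TZVP//B3LYP-D3(BJ)/def2-SVP in the gas phase lies 7.2 kcal/mol under the calculated value.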